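`CC(=O)c1ccc([N+:1]([CH-:3][CH:2]=[CH2:9])=[CH2:4])cc1`

On the nitrogen N1 of the reacting chain sits a benzene ring that carries an acetyl group at the position para to N1, and the reaction as drawn is `CC(=O)c1ccc([N+:1]([CH-:3][CH:2]=[CH2:9])=[CH2:4])cc1>>CC(=O)c1ccc([N:1]2[CH:3]=[CH:2][CH2:9][CH2:4]2)cc1`. As drawn, from left to right, this step is a 1,5-electrocyclisation of a C-vinyl azomethine ylide. The five atoms of the chain run in the order C4, N1, C3, C2, C9. Its two ends are methylene carbons: C4 is doubly bonded to N1 and bears two hydrogens, and C9 is doubly bonded to C2 and bears two hydrogens. N1 carries the formal positive charge and has three neighbours, namely C4, C3 and a carbon of the benzene ring. C3 carries the formal negative charge and bears one hydrogen and the vinyl group. C2 is the inner carbon of that vinyl group and bears one hydrogen, and C9 is its outer carbon. The substituents at the reacting atoms are therefore the aryl group on N1 and the vinyl group on C3, while C4 and C9 bear hydrogens alone. The atoms of the benzene ring and of the acetyl group carry no labels and stand outside the chain. Four bonds change in this step. C4-C9 forms, joining the two methylene ends. N1-C4 drops to a single bond, C2-C9 drops to a single bond, and C3-C2 rises to a double bond. New in the product is a five-membered ring of N1, C3, C2, C9 and C4, with two adjacent methylene groups, C4 and C9, and one hydrogen each on C3 and C2; N1 keeps its aryl group and is now neutral. Barriers from the reactant at its lowest located minimum, in electronic energy, in the gas phase, on geometries optimised at B3LYP-D3(BJ)/def2-SVP. At M06-2X/def2-TZVP this step's barrier is 8.6 kcal/mol, at ωB97M-V/def2-TZVP 7.1 kcal/mol: a move by -1.5 kcal/mol. The 93 steps of its class computed alike show -1.6 kcal/mol in the median for that change, eight of ten between -2.4 kcal/mol and -1.4 kcal/mol: this step lies inside that span. The barrier at M06-2X/def2-TZVP with the class's median added came within 0.8 kcal/mol of the barrier at ωB97M-V/def2-TZVP in eight of ten or more of these steps: allow for as much on a next step of the class. This step's own sum, 7.0 kcal/mol, misses its barrier at ωB97M-V/def2-TZVP by 0.1 kcal/mol: within the allowance; with nothing added the two barriers lie 1.5 kcal/mol apart; this step is itself among the 93 steps counted.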